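`[RhH2+:1]<-1<-2(<-[P:3](c3ccccc3[P:4]1(C)C)(C)C)(<-[CH:5](Cc1c(O)nc(nc1OC)Nc1ccc3CCCc3c1)=[CH2:6]2)<-[OH]C`

How high is the barrier for this step? Begin at the drawing, where the alkene C5-C6 sits on rhodium: `[RhH2+:1]<-1<-2(<-[P:3](c3ccccc3[P:4]1(C)C)(C)C)(<-[CH:5](Cc1c(O)nc(nc1OC)Nc1ccc3CCCc3c1)=[CH2:6]2)<-[OH]C>>[RhH+:1]<-1(<-[P:3](C)(c2c(cccc2)[P:4]1(C)C)C)(<-[OH]C)[C@H:5]([CH3:6])Cc1c(nc(Nc2cc3CCCc3cc2)nc1OC)O`. The origin of both geometries and energies is OrbMol v2, a neural network potential. Arrows in the drawing mark atoms through which ligands lend electrons to the metal, and arrows from neighbouring carbons stand for one side-on hold. In the starting complex Rh1 holds bis(dimethylphosphino)benzene and methanol. P3 and P4 complete a five-membered ring with Rh1 through the benzene ring. The system is a cation with one charge, taken without a counterion. C5 carries a methylene group leading to a pyrimidine ring, which bears hydroxy and methoxy groups and an amino group joined to a benzene ring fused to a five-membered carbon ring. The step is a hydride shift from a cationic rhodium dihydride to the end carbon of a bound alkene. At the start the alkene is already lined up with the bond from Rh1 to H1.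

A forecast came first, made from a note on the starting form, the drawing and the kind of step, with no number in view. The forecaster took the metal for an electron-poor cationic centre that held the alkene mainly through donation from its pi bond, with modest back-donation, and reasoned that this polarised the alkene and eased the hydride's move. The chelate looked compact and strongly donating, adding little resistance, and a phosphorus opposite a hydride or alkyl seemed likely to weaken that bond, while methanol appeared to be a weak donor staying on as a spectator. Little reorganisation seemed necessary, only a slight rotation and a short slide of H1 towards C6, with C5 tightening into a secondary alkyl bond as C6 left the metal. The methylene group on C5 added some crowding but sat away from the chelate, and the new methyl group might stay weakly agostic. Since a strong carbon-hydrogen bond was forming from a strained, crowded six-coordinate dihydride, the forecaster judged the step exothermic, with an early saddle point and a small barrier. An early saddle implied that Rh1-H1 had stretched only modestly, leaving the hydrogen near the metal in a three-centre arrangement.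

Now hold that forecast against the calculation, starting with the atoms. C6-H1 forms, and Rh1-H1 and Rh1-C6 pass into an agostic contact. Rh1-H1 runs from 1.58 Å before the step to 1.64 Å at the saddle and to 1.85 Å after the step. The forecast of 1.70 Å for Rh1-H1 at the saddle turned out 0.06 Å too long. Next comes the carbon that receives the travelling atom. Rh1-C6 passes from 2.28 Å through 2.25 Å at the saddle point to 2.32 Å. C6-H1 is 1.19 Å after the step. No length is given for C6-H1 at the saddle, where the method is less certain. It is not drawn, but at the end H1 and C6 are still held by Rh1, an agostic contact. Then look at the rest of the framework. At the transition state C5-C6 comes to 1.42 Å; it is 1.37 Å before the step and 1.49 Å after the step. At the transition state Rh1-C5 is 2.14 Å, after the step 2.06 Å. Rh1-P3 is 2.35 Å before the step, 2.30 Å at the saddle point and 2.22 Å after the step. Rh1-P4 stands at 2.30 Å in the transition structure, against 2.25 Å before the step and 2.35 Å after the step.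

Now turn to the energies. OrbMol v2 was fitted to ωB97M-V/def2-TZVPD, and a small network taught at that level on similar steps corrected the electronic energies. Zero-point energy is left out of the electronic energies, and a hydrogen moves in this step. The zero is the first minimum, in gas-phase electronic energy. The answer to your question is a 5.3 kcal/mol barrier. The barrier comes from a single starting conformer. For the barrier the forecast stood at 5.0 kcal/mol, 0.3 kcal/mol too low. The end lies at 0.8 kcal/mol against the start, which counts as level. The remaining steps of the cycle were not calculated. Forms with the ligands rearranged were not computed.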